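The reaction as drawn is `C[S@+:9]([CH2:8][CH:7]=[CH2:5])[CH-:6]c1ccc(C#N)cc1>>C[S:9][C@@H:6](c1ccc(C#N)cc1)[CH2:5][CH:7]=[CH2:8]`. In the reactant, S9 carries a formal positive charge and three carbon substituents: a methyl group, the allyl chain through its methylene end C8, and C6. C6 carries the formal negative charge, one hydrogen and a phenyl ring with a cyano group para to C6. In the allyl chain, C8 is joined to C7, and C7 is doubly bonded to the terminal methylene C5, which stands three bonds from S9. S9 is a stereocentre as drawn. The step drawn here, read from left to right, is a [2,3]-sigmatropic rearrangement of an allylic sulfonium or ammonium ylide. In this step, C5-C6 forms and C8-S9 breaks. Within the allyl chain, C5-C7 drops to a single bond and C7-C8 rises to a double bond. The product is neutral: S9 bears only the methyl group and C6, and C6, now a stereocentre, bears S9, one hydrogen, the cyanophenyl ring and C5; the new carbon-carbon double bond ends in the methylene C8. One level throughout, B3LYP-D3(BJ)/def2-SVP, gas phase, geometries and harmonic frequencies included; in this class one molecule passes through the saddle point; each barrier is taken from the reactant at its lowest located minimum. Zero-point energy is what a molecule's vibrations keep at absolute zero; a barrier takes in its change from starting point to saddle point. This step's correction, -0.5 kcal/mol, is the barrier with zero-point energy, 4.9 kcal/mol, less the electronic barrier, 5.4 kcal/mol. With 67 of the class's steps counted the median correction is -0.9 kcal/mol; four in five range from -1.5 kcal/mol to -0.6 kcal/mol; the step told here lies over that range. Take 0.9 kcal/mol off a further step's electronic barrier to estimate its barrier with zero-point energy; of the class's counted steps at least four in five lay within the margin, 0.6 kcal/mol. Here: 5.4 kcal/mol less 0.9 kcal/mol leaves 4.5 kcal/mol, against 4.9 kcal/mol computed: 0.4 kcal/mol apart, inside the margin; the margin is the longer of that range's two sides from the median, so a step beyond the end nearer the median can still lie inside it.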